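`O=[C:6]([N:8]=[N+:4]=[N-:1])[C:3]1(c2ccc(Cl)cc2)CC1>>[N:1]#[N:4].O=[C:6]=[N:8][C:3]1(c2ccc(Cl)cc2)CC1`

`COC[C:3]1([C:6](=O)[N:8]=[N+:4]=[N-:1])CC1>>COC[C:3]1([N:8]=[C:6]=O)CC1.[N:4]#[N:1]`

As drawn, from left to right, either reaction is a Curtius rearrangement.

The single change between the two structures is the group on C3: a chlorine-bearing benzene ring in the 4-chlorophenyl member, a methoxymethyl group in the methoxymethyl member. In the 4-chlorophenyl member, a ring carbon of that group is bonded to C3, and the chlorine stands opposite it on the benzene ring. In the methoxymethyl member, a methylene carbon is bonded to C3 and carries the ether oxygen, which carries a methyl group.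

The rest of the drawing is common to both. Each reactant is an acyl azide built on a cyclopropane ring. C3 is a ring atom, bonded to the two ring methylene carbons, to the varied group and to the carbonyl carbon C6. C6 carries the oxygen and N8, which begins the azide chain N8, N4, N1; N4 bears the formal positive charge and N1 the formal negative charge.

In both reactions C3-N8 forms, C3-C6 breaks and N8-N4 breaks, while C6-N8 rises to a double bond. The varied group therefore stands directly on C3, the atom that exchanges its neighbour C6 for N8, and one bond away from C6.

Each reaction gives two products: dinitrogen, in which N4 and N1 are joined by a triple bond, and an isocyanate, in which N8 stands on C3 and C6 is doubly bonded to both N8 and the oxygen, with the cyclopropane ring and the varied group in place on C3.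

Electronic energy and the gas phase apply to every barrier here; the two barriers have the same kind of zero: the reactant at its lowest located minimum; both levels use one set of geometries, optimised at B3LYP-D3(BJ)/def2-SVP; gaps of 1.0 kcal/mol or less are left uncalled.

For the 4-chlorophenyl member the barrier at B3LYP-D3(BJ)/def2-SVP is 38.1 kcal/mol, for the methoxymethyl member it is 41.2 kcal/mol; between the two lies a gap of 3.1 kcal/mol, the 4-chlorophenyl member being the lower.

The 4-chlorophenyl member comes to a barrier of 30.5 kcal/mol at ωB97M-V/def2-TZVP, the methoxymethyl member to one of 32.3 kcal/mol; the 4-chlorophenyl member's is the lower by 1.8 kcal/mol.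

Set against B3LYP-D3(BJ)/def2-SVP, ωB97M-V/def2-TZVP moves the 4-chlorophenyl member's barrier by -7.6 kcal/mol and the methoxymethyl member's by -8.9 kcal/mol: the gap (the methoxymethyl member's barrier less the 4-chlorophenyl member's) goes from +3.1 kcal/mol to +1.8 kcal/mol and so moves by 1.3 kcal/mol.

Taking the counted pairs of the class together, 238 pairs of 183 reactions, the same change of level moves a barrier by 8.3 kcal/mol in the median and a pair's gap by 0.2 kcal/mol, sizes without sign; eight of ten gaps move by 0.9 kcal/mol or less; taken over the 100 pairs whose gap is called at B3LYP-D3(BJ)/def2-SVP: the same order at ωB97M-V/def2-TZVP in 73, the other order in none, too close to call in 27; this pair is among those counted.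

Turning to a further pair of the class, the estimate of the gap at ωB97M-V/def2-TZVP is the gap at B3LYP-D3(BJ)/def2-SVP, to within 0.9 kcal/mol in eight cases of ten; against a gap's 0.2 kcal/mol, a barrier's own median move is 8.3 kcal/mol: twice as much or more; what is counted is what the change of level does to a pair's gap, not the error of either level.

With 1.3 kcal/mol, the move of this pair's gap lies beyond the allowance of 0.9 kcal/mol; the pair's order holds: the 4-chlorophenyl member has the lower barrier at B3LYP-D3(BJ)/def2-SVP and at ωB97M-V/def2-TZVP.

How often such an estimate holds was counted on some computed cases of the class; for further cases it may hold less often.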